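Trust only what is drawn. The reactant `COC(=O)C[C:3]1=[C:8](C)[N:6](C)[C:1](=[O:7])[C:5]1=O` holds a five-membered ring. C3 carries a methylene group that leads on to the ester group, C8 carries a methyl group and N6 carries a methyl group. C5 carries a doubly bonded oxygen, and C1 carries O7 in the same way. C1 sits between N6 and C5.

The step as drawn is `COC(=O)C[C:3]1=[C:8](C)[N:6](C)[C:1](=[O:7])[C:5]1=O>>COC(=O)C[C:3](/[C:8](C)=[N:6]/C)=[C:5]=O.[C-:1]#[O+:7]`. Two bonds break in it, N6-C1 and C1-C5. As drawn, N6-C8 rises to a double bond, C3-C8 drops to a single bond, C5-C3 rises to a double bond and C1-O7 rises to a triple bond. The step drawn here, read from left to right, is a loss of carbon monoxide from a pyrrole-2,3-dione to an imidoylketene.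

The forecaster reasoned that C1-C5 should break before N6-C1. It thought C1-C5 a weak link between two carbonyl carbons, with no lone pair feeding into it. It thought N6-C1 an amide bond stiffened by the lone pair on N6. The path should then run in two stages, with the second cleavage trailing the first. The forecaster argued that an uphill step ruled by bond breaking should have a late transition state. The forecaster reasoned that a ring of this kind would need strong heating, and that its barrier could be estimated from that.

For all that comes next, energies are given in electronic energy at B3LYP-D3(BJ)/def2-SVP in the gas phase, unless something else is named, and a barrier is counted from the minimum at the reactant end of the path, and the bond orders are of Wiberg's kind, in the IAO basis.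

How long are N6-C1 and C1-C5 at the start of the stretch? At 2% of the stretch of the path in which the bonds change the electronic energy at B3LYP-D3(BJ)/def2-SVP in the gas phase is 8.9 kcal/mol above the minimum at the reactant end of the path, with N6-C1 at 1.41 Å (bond order 1.09), C1-C5 at 1.71 Å (0.78).

Where on the stretch does each of these two bonds reach the midpoint of its change? N6-C1 reaches half of its change at 40% of the stretch of the path in which the bonds change, and C1-C5 reaches half of its change at 41% of that stretch. Does that settle the sequence? The blind forecast that C1-C5 would change before N6-C1 along the path stays open: the calculation does not settle it.

How many stages does the path really have? The forecast that the path would run in two stages does not hold: the path runs in one stage.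

And where does the saddle point lie? The transition state comes at 62% of the stretch of the path in which the bonds change. The blind forecast that the transition state would be late holds: the two breaking bonds have made 78% of their change in bond order at the transition state, on average: by that measure (under 40% early, over 60% late) it is late; where it lies on the way, in per cent of the stretch, is another measure.

How high is the pass that N6-C1 and C1-C5 must cross? The calculation gives a barrier in electronic energy above the minimum at the reactant end of the path at ωB97M-V/def2-TZVP//B3LYP-D3(BJ)/def2-SVP in the gas phase that comes to 48.2 kcal/mol. Beside it stands a barrier in electronic energy above the minimum at the reactant end of the path at B3LYP-D3(BJ)/def2-SVP in the gas phase that comes to 51.2 kcal/mol. The blind forecast of 36.0 kcal/mol for the barrier in electronic energy above the minimum at the reactant end of the path at B3LYP-D3(BJ)/def2-SVP in the gas phase was 15.2 kcal/mol too low.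

What remains of N6-C1 and C1-C5 at the far edge of the stretch? At 99% of the stretch of the path in which the bonds change the electronic energy at B3LYP-D3(BJ)/def2-SVP in the gas phase is 47.6 kcal/mol above the minimum at the reactant end of the path, with N6-C1 at 2.51 Å (bond order 0.12), C1-C5 at 2.85 Å (0.02).

The point at 99% of that stretch is not the path's end: its energy stands 4.6 kcal/mol above the minimum at the product end of the path. The calculation finds a 43.0 kcal/mol reaction energy in electronic energy between the minima at the two ends of the path at B3LYP-D3(BJ)/def2-SVP in the gas phase. With the geometries unchanged, a better level, ωB97M-V/def2-TZVP, gives this step a reaction energy of +34.5 kcal/mol.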